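`N#CC/[CH:5]=[S+:2]/[O-:6].C[C:8]#[C:7]Br>>C[C:8]1=[C:7](Br)[C@H:5](CC#N)[S:2][O:6]1`

`CC(C)/[CH:5]=[S+:2]/[O-:6].C[C:8]#[C:7]Br>>CC(C)[C@@H:5]1[S:2][O:6][C:8](C)=[C:7]1Br`

Read from left to right, both reactions drawn here are of one class: each is a 1,3-dipolar cycloaddition of a sulfine (a thiocarbonyl oxide) to an alkyne.

Both reactions share one alkyne, bromopropyne, whose C7 carries the bromine and whose C8 carries a methyl group. Both also share the reacting core of the sulfine: C5, which bears one hydrogen, is double-bonded to S2, and S2, formally positive, is bonded to O6, formally negative. In each reaction two bonds form, C5-C7 and O6-C8, and no bond breaks in the drawing. C5-S2 drops to a single bond, and C7-C8, a triple bond in the alkyne, stands as a double bond in the product. The change between the two reactions lies in the group on C5. In the cyanomethyl member it is a methylene carbon that carries a cyano group; in the isopropyl member it is a carbon that carries two methyl groups and a hydrogen. Either group is bonded directly to C5, an atom at which a new bond forms, and takes no part itself in the bonds that change. Each product is a neutral five-membered ring of C5, S2, O6, C8 and C7, with the bromine on C7, the methyl group on C8, and the hydrogen and the varied group on C5.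

For either member a barrier is the height above the separated molecules; a gap is called only where it is larger than 1.0 kcal/mol; the barriers are given at B3LYP-D3(BJ)/def2-SVP, in the gas phase, all of them; one set of geometries, from B3LYP-D3(BJ)/def2-SVP, serves both kinds of energy, and the harmonic frequencies come from there too; for the free energies every molecule counts as an ideal gas at 1 atm and 298.15 K; at the saddle point the two molecules move as one: of two molecules' translation and rotation only one molecule's is left, and the free energy counts that loss where the electronic energy does not. For the cyanomethyl member the barrier in electronic energy is 8.3 kcal/mol, for the isopropyl member it is 9.5 kcal/mol; between the two lies a gap of 1.2 kcal/mol, the cyanomethyl member being the lower. In free energy one finds a barrier of 21.0 kcal/mol for the cyanomethyl member and of 22.3 kcal/mol for the isopropyl member: the cyanomethyl member has the lower barrier, by 1.3 kcal/mol. The change from electronic energy to free energy moves the cyanomethyl member's barrier by +12.7 kcal/mol and the isopropyl member's by +12.8 kcal/mol; with its sign, as the isopropyl member's barrier less the cyanomethyl member's, the gap reads +1.2 kcal/mol and then +1.3 kcal/mol: a move of 0.1 kcal/mol. For the 562 pairs counted in this class, which 457 reactions make up, a barrier's move has a median size of 13.5 kcal/mol, a gap's move one of 0.4 kcal/mol, and eight of ten gaps move by no more than 0.7 kcal/mol; of the 276 pairs whose gap is called in electronic energy, the order in free energy is the same in 221, the reverse in none and too close to call in 55; this pair is one of those counted. Where a further pair of the class comes in, take the gap in electronic energy as the estimate of the gap in free energy, usually to within 0.7 kcal/mol; the barriers themselves move at least twice as far: 13.5 kcal/mol in the median against 0.4 kcal/mol; what is counted is what the change of the kind of energy does to a pair's gap, not the error of the harmonic treatment. With 0.1 kcal/mol, the move of this pair's gap lies within the allowance of 0.7 kcal/mol; and the order stands: the lower barrier is the cyanomethyl member's in electronic energy and in free energy.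

How often such an estimate holds was counted on some computed cases of the class; for further cases it may hold less often.

The def2-SVP basis is too small for the bonds of oxidised sulfur. B3LYP-D3(BJ)/def2-SVP puts the electronic barriers too low: on the same geometries ωB97M-V/def2-TZVP gives 18.8 kcal/mol for the cyanomethyl member and 20.1 kcal/mol for the isopropyl member.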